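Bonds to make and break in `C[N+:2](=[CH2:3])[CH2-:9].OC[C:4]#[CH:7]>>C[N:2]1[CH2:3][CH:7]=[C:4](CO)[CH2:9]1`: C3-C7 and C9-C4 are the new ones; N2-C3 drops to a single bond and C7-C4 drops to a double bond.

The step drawn here, read from left to right, is a 1,3-dipolar cycloaddition of an azomethine ylide to an alkyne.

No atom pair loses its bond outright. On the left stands the ylide: N2 carries a methyl group and a formal positive charge, with a double bond to the methylene end C3 and a single bond to C9, a methylene end with a formal negative charge. Its partner is a terminal alkyne. The product is one neutral molecule holding a five-membered ring, running N2, C3, C7, C4, C9 and back to N2, with its one double bond between C4 and C7. C3 and C9 are both ring methylene carbons. The hydroxymethyl group stands on C4, the alkyne carbon that bonds to C9, and C7, the alkyne carbon that bonds to C3, carries one hydrogen.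

One set of geometries, optimised at B3LYP-D3(BJ)/def2-SVP, serves both levels; by reaction energy is meant the difference between the separate, relaxed molecules of the two sides; the comparison is of electronic energies in the gas phase. This step's reaction energy reads -82.4 kcal/mol at B3LYP/def2-SVP and -88.0 kcal/mol at B3LYP-D3(BJ)/def2-SVP: a shift of -5.6 kcal/mol. Over 482 counted steps of this class, shifts run from -9.2 kcal/mol to -6.0 kcal/mol in eight cases of ten, with a median of -7.4 kcal/mol; this step is among those counted and lies over that span. With a further step of this class in hand, the reaction energy at B3LYP-D3(BJ)/def2-SVP is estimated as the one at B3LYP/def2-SVP less 7.4 kcal/mol, give or take 1.8 kcal/mol, that span's farthest reach from its median; the margin tells how well the one level can stand in for the other in this class, not how accurate either is. Applied to this step, the rule turns -82.4 kcal/mol into -89.8 kcal/mol (less 7.4 kcal/mol), where B3LYP-D3(BJ)/def2-SVP gives -88.0 kcal/mol; the difference, 1.8 kcal/mol, is inside the margin; since the margin is the span's longer side, a step beyond the end nearer the median can still lie inside it.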